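Look at `C[C:2]([CH:3]=[CH2:8])=[CH2:1].FC[CH:9]=[O:7]>>C[C:2]1=[CH:3][CH2:8][O:7][C@@H:9](CF)[CH2:1]1`: two new bonds have to be made, and we begin by naming them. C1-C9 forms, joining a methylene end of the diene to the carbonyl carbon of the aldehyde, and C8-O7 forms, joining the other methylene end to the carbonyl oxygen. Other bonds change as well: C9-O7 drops to a single bond, C1-C2 drops to a single bond, C3-C8 drops to a single bond, and C2-C3 rises to a double bond. Reading round the product, C1, C2, C3, C8, O7 and C9 close a ring of six atoms, with the methyl group on C2 and the fluoromethyl group on C9.

As drawn, from left to right, this step is a hetero-Diels-Alder reaction of a diene with a heterodienophile.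

In the calculation the transition state is endo, and the reacting atoms form a ring of six atoms.

Let us put our questions on the board. How high is this saddle point above the two molecules we start from? When we change the level of theory and leave the geometry as it stands, does that height stay put, and how far does it move? And where does the step end in energy?

Before we write down any energy, we agree on how to read it: unless the sentence names something else, read every energy as electronic energy at ωB97M-V/def2-TZVP on geometries from B3LYP-D3(BJ)/def2-SVP in the gas phase and every barrier as measured from the separated molecules. On that footing, the calculation places this saddle point at a barrier that comes to 20.8 kcal/mol in electronic energy above the separated molecules at ωB97M-V/def2-TZVP//B3LYP-D3(BJ)/def2-SVP in the gas phase.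

We now hold the structures still and put other levels of theory beside that entry. With the saddle point and the minima on both sides kept as optimised at B3LYP-D3(BJ)/def2-SVP, the barrier in electronic energy above the separated molecules in the gas phase comes to 14.1 kcal/mol at B3LYP-D3(BJ)/def2-SVP, 16.1 kcal/mol at M06-2X/6-31G(d), 12.2 kcal/mol at PBE0-D3(BJ)/def2-SVP, 22.1 kcal/mol at ωB97X-D/def2-TZVP and 20.8 kcal/mol at ωB97M-V/def2-TZVP.

Each entry also stands at some distance from the level that supplied the geometry, and we give those differences a column of their own. On its opening line, in electronic energy in the gas phase, the change from B3LYP-D3(BJ)/def2-SVP to M06-2X/6-31G(d)//B3LYP-D3(BJ)/def2-SVP raises the barrier, counted from the separated molecules, by 2.0 kcal/mol. On the next line, in electronic energy in the gas phase, the change from B3LYP-D3(BJ)/def2-SVP to PBE0-D3(BJ)/def2-SVP//B3LYP-D3(BJ)/def2-SVP lowers the barrier, counted from the separated molecules, by 1.9 kcal/mol. The third line of the column reads across to the triple-zeta entry: in electronic energy in the gas phase, the change from B3LYP-D3(BJ)/def2-SVP to ωB97X-D/def2-TZVP//B3LYP-D3(BJ)/def2-SVP raises the barrier, counted from the separated molecules, by 8.0 kcal/mol.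

Where does the step lead? The path ends with a reaction energy that comes to -25.3 kcal/mol in electronic energy between the minima at the two ends of the path at B3LYP-D3(BJ)/def2-SVP in the gas phase. The same path carries a reaction energy that comes to -26.4 kcal/mol in electronic energy between the minima at the two ends of the path at ωB97M-V/def2-TZVP//B3LYP-D3(BJ)/def2-SVP in the gas phase.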